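In `Clc1ccccc1C[C:3]#[CH:8].Cl[B:4](Cl)[Cl:7]>>Clc1ccccc1C/[C:3](=[CH:8]/[Cl:7])[B:4](Cl)Cl` two bonds have to form, C3-B4 and C8-Cl7, and one has to break, B4-Cl7. C3-C8 is drawn triple on the left and double on the right. Boron starts with three chlorines and ends with two, while the terminal carbon C8 keeps its hydrogen and takes on a chlorine. The methylene group with its chlorinated ring stays on C3 in both drawings. As drawn, from left to right, this step is a haloboration of an alkyne, boron and the halogen adding to one side over four centres.

The step has a saddle point between these structures. How high does that point stand above the separated molecules? How many numbers can be quoted as its barrier, and what separates one from the next?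

The level is ωB97M-V/def2-TZVP//B3LYP-D3(BJ)/def2-SVP in the gas phase, the energies are given in electronic energy and a barrier is counted from the separated molecules, unless something else is named. The starting figure for this saddle point is a 16.3 kcal/mol barrier above the separated molecules, in electronic energy at ωB97M-V/def2-TZVP//B3LYP-D3(BJ)/def2-SVP in the gas phase. The kinds of energy now come one at a time. The first correction yields a 17.0 kcal/mol barrier above the separated molecules, in electronic energy with zero-point energy at ωB97M-V/def2-TZVP//B3LYP-D3(BJ)/def2-SVP in the gas phase. The next one yields a 16.7 kcal/mol barrier above the separated molecules, in enthalpy at ωB97M-V/def2-TZVP//B3LYP-D3(BJ)/def2-SVP in the gas phase. The geometry's own level offers a view of these two steps as shifts. Going from electronic energy to electronic energy with zero-point energy at B3LYP-D3(BJ)/def2-SVP in the gas phase moves the barrier, counted from the separated molecules, by 0.7 kcal/mol: the two values count as about the same. Going from electronic energy to enthalpy at B3LYP-D3(BJ)/def2-SVP in the gas phase moves the barrier, counted from the separated molecules, by 0.4 kcal/mol: the two values count as about the same.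

The free energy of activation is the difference in Gibbs free energy between the saddle point and the separated reactants, the quantity that enters the rate constant of transition state theory. For this step the calculation arrives at a 29.4 kcal/mol barrier above the separated molecules, in free energy (harmonic, 1 atm) at ωB97M-V/def2-TZVP//B3LYP-D3(BJ)/def2-SVP in the gas phase. As a shift, going from electronic energy to free energy (harmonic, 1 atm) at B3LYP-D3(BJ)/def2-SVP in the gas phase raises the barrier, counted from the separated molecules, by 13.1 kcal/mol. The low modes come next, and here the computed value is a 30.3 kcal/mol barrier above the separated molecules, in free energy (low modes after Grimme, 1 atm) at ωB97M-V/def2-TZVP//B3LYP-D3(BJ)/def2-SVP in the gas phase. The standard state is the remaining choice, and it applies to both treatments. The harmonic route ends at a 27.5 kcal/mol barrier above the separated molecules, in free energy (harmonic, 1 M) at ωB97M-V/def2-TZVP//B3LYP-D3(BJ)/def2-SVP in the gas phase. The route through the low modes ends at a 28.4 kcal/mol barrier above the separated molecules, in free energy (low modes after Grimme, 1 M) at ωB97M-V/def2-TZVP//B3LYP-D3(BJ)/def2-SVP in the gas phase.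

The last comparison keeps the structures untouched and changes only the method behind the single energies. With the saddle point and the minima on both sides kept as optimised at B3LYP-D3(BJ)/def2-SVP, the barrier in electronic energy above the separated molecules in the gas phase comes to 11.1 kcal/mol at B3LYP-D3(BJ)/def2-SVP, 10.5 kcal/mol at B3LYP-D3(BJ)/6-31G(d), 16.5 kcal/mol at M06-2X/6-311+G(d,p), 8.7 kcal/mol at PBE0-D3(BJ)/def2-SVP and 16.3 kcal/mol at ωB97M-V/def2-TZVP. Three of these can also be read as shifts. The first keeps the functional of the geometry. With B3LYP-D3(BJ)/def2-SVP as the reference, B3LYP-D3(BJ)/6-31G(d)//B3LYP-D3(BJ)/def2-SVP moves the barrier, counted from the separated molecules, by no more than 0.6 kcal/mol, in electronic energy in the gas phase: the two values count as about the same. The other two change the functional. With B3LYP-D3(BJ)/def2-SVP as the reference, M06-2X/6-311+G(d,p)//B3LYP-D3(BJ)/def2-SVP gives a barrier, counted from the separated molecules, that is 5.4 kcal/mol higher, in electronic energy in the gas phase. With B3LYP-D3(BJ)/def2-SVP as the reference, PBE0-D3(BJ)/def2-SVP//B3LYP-D3(BJ)/def2-SVP gives a barrier, counted from the separated molecules, that is 2.4 kcal/mol lower, in electronic energy in the gas phase.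

Where does the path lead? Its end is `[Cl:7]/[CH:8]=[C:3](/Cc1ccccc1Cl)[B:4](Cl)Cl`, with boron on C3 and chlorine on C8. The step has a -12.2 kcal/mol reaction energy between the minima at the two ends of the path, in electronic energy at ωB97M-V/def2-TZVP//B3LYP-D3(BJ)/def2-SVP in the gas phase. It also has a -13.8 kcal/mol reaction energy between the minima at the two ends of the path, in electronic energy at B3LYP-D3(BJ)/def2-SVP in the gas phase.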